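`CC(=O)[C:1](=[CH2:3])/[C:6](C)=[N:9]/O`

One bond has to be made in this case and none has to be broken outright: C3-N9 forms, joining the terminal methylene carbon to the oxime nitrogen. The starting material is `CC(=O)[C:1](=[CH2:3])/[C:6](C)=[N:9]/O`. In it C3 is doubly bonded to C1, C1 carries the acetyl group and is singly bonded to C6, and C6 bears a methyl group and is doubly bonded to N9, which holds the hydroxyl group. The product is `CC(=O)[C:1]1=[C:6](C)[N:9](O)[CH2:3]1`, a ring of four atoms made up of C1, C6, N9 and C3. The drawn structures show what goes with the ring closure. C3-C1 drops to a single bond. C1-C6 rises to a double bond. N9-C6 drops to a single bond. The four reacting atoms are also the four ring atoms of the transition state.

Three questions are open. How high is the barrier? Where on the path does the transition state lie? Do the four bond changes run as one event or as several?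

Two conventions are needed for what comes next. For the bonding measures, the bond orders are of Wiberg's kind, in the IAO basis and the charges are IAO charges. For the energies, energies are given in electronic energy at B3LYP-D3(BJ)/def2-SVP in the gas phase, unless something else is named, and a barrier is counted from the minimum at the reactant end of the path.

The path is followed here through the distance between C3 and N9, the only contact that is absent from the reactant as drawn. The point to inspect on the reactant side of the summit lies in the middle region of the stretch: at 49% of the stretch of the path in which the bonds change the electronic energy at B3LYP-D3(BJ)/def2-SVP in the gas phase is 31.4 kcal/mol above the minimum at the reactant end of the path, with C3-N9 at 2.12 Å (bond order 0.40).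

The next thing to ask is where the new bond reaches the midpoint of its own change, and where the summit stands. According to the calculation, C3-N9 is half changed at 57% of the stretch of the path in which the bonds change, and the transition state comes at 60% of that stretch. On the position of the saddle point, judged by how far the bond changes have come, the transition state is central. On the question of sequence, the calculation finds that along the path the bonds change in one stage.

The height of the summit can now be given. The calculation gives a 33.0 kcal/mol barrier in electronic energy above the minimum at the reactant end of the path at B3LYP-D3(BJ)/def2-SVP in the gas phase. A single-point evaluation on the same geometries gives a 35.0 kcal/mol barrier in electronic energy above the minimum at the reactant end of the path at ωB97M-V/def2-TZVP//B3LYP-D3(BJ)/def2-SVP in the gas phase.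

What remains is the product side of the summit, where the same contact between the methylene carbon and the nitrogen is again the thing to look at: at 75% of the stretch of the path in which the bonds change the electronic energy at B3LYP-D3(BJ)/def2-SVP in the gas phase is 29.6 kcal/mol above the minimum at the reactant end of the path, with C3-N9 at 1.82 Å (bond order 0.73).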